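The forecaster pictured a diene and a terminal alkene on one chain, joined through the tether and closing up into two rings. The drawing behind that thought is `O=C/[C:9](=[CH:8]\CCCC[CH:1]=[CH2:5])[CH:6]=[CH2:2]>>O=C[C:9]1=[CH:6][CH2:2][CH2:5][C@@H:1]2CCCC[C@H:8]21`. As drawn, from left to right, this step is an intramolecular Diels-Alder reaction.

What do the structures show? C9 carries the aldehyde group, a double bond to C8 and a single bond to C6. C6 is joined to the terminal carbon C2 by a double bond. A chain of four methylene groups links C8 to C1, and C1 is joined by a double bond to the terminal carbon C5. C8-C1 and C2-C5 are the two bonds that form. C9-C6 rises to a double bond, while C8-C9, C6-C2 and C1-C5 each drop to a single bond. The product as drawn holds two six-membered rings sharing one bond. The saddle point in question has a trans ring fusion.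

How high should the climb be? The forecaster reasoned that the aldehyde group on C9 pulled electron density from the diene. It reasoned that a plain terminal alkene would still make a weak electronic match. The forecaster thought the tether would help by keeping the two ends close. It judged that the fold toward the trans fusion would cost something, and that this cost should count in a barrier taken from the lowest reactant conformer.

How should the two new bonds compare at the saddle point? The forecaster expected them to be unequal. It argued that the tether would pull C1 toward C8, which would make C8-C1 the more advanced and shorter bond. It thought that C2-C5, joining two unsubstituted terminal carbons, would be free to trail and stay distinctly longer.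

Where on the path should the saddle point lie? The forecaster judged that the forming bonds and a diene still largely planar would put it midway between reactant and product.

For the energies, the setting, unless another is named: electronic energy, ωB97M-V/def2-TZVP//B3LYP-D3(BJ)/def2-SVP, the gas phase, with a barrier measured from the reactant at its lowest located minimum. Across the whole step the calculation has a -46.1 kcal/mol reaction energy in electronic energy between the reactant and the product, each at its lowest located minimum at ωB97M-V/def2-TZVP//B3LYP-D3(BJ)/def2-SVP in the gas phase. For the climb itself, keeping the structures of the saddle point and of the minima on both sides as B3LYP-D3(BJ)/def2-SVP gave them, the barrier in electronic energy above the reactant at its lowest located minimum in the gas phase is 20.3 kcal/mol at B3LYP-D3(BJ)/def2-SVP, 22.1 kcal/mol at B3LYP-D3(BJ)/def2-TZVP, 25.8 kcal/mol at ωB97X-D/6-311+G(d,p), 24.6 kcal/mol at ωB97X-D/def2-SVP and 25.3 kcal/mol at ωB97M-V/def2-TZVP. The blind forecast of 27.0 kcal/mol for the barrier in electronic energy above the reactant at its lowest located minimum at ωB97M-V/def2-TZVP//B3LYP-D3(BJ)/def2-SVP in the gas phase proved 1.7 kcal/mol too high, which counts as a hit.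

Next come the two forming bonds. The optimised saddle point has a C8-C1 distance of 2.27 Å at the transition state. The forecast of 2.20 Å for C8-C1 proved 0.07 Å too short, which counts as a hit. Its other forming bond stands with a C2-C5 distance of 2.27 Å. The forecast of 2.35 Å for C2-C5 proved 0.08 Å too long, which counts as a hit. Set side by side, C8-C1 at the transition state, 2.27 Å, and C2-C5, 2.27 Å, are about the same. The guess that C2-C5 would stay distinctly longer than C8-C1 does not hold. The path closes with a C8-C1 distance of 1.56 Å at the product end of the path and a C2-C5 distance of 1.54 Å.

How far have the bonds come at the saddle point? For this question, the charges are IAO charges and the bond orders are of Wiberg's kind, in the IAO basis, at B3LYP-D3(BJ)/def2-SVP. The optimised structure has a bond order of 0.34 for C8-C1 at the transition state and a bond order of 0.34 for C2-C5. Among the bonds of the diene, it has a bond order of 1.29 for C9-C6 and a bond order of 1.41 for C8-C9. The two remaining drawn double bonds stand with a bond order of 1.56 for C6-C2 and a bond order of 1.54 for C1-C5. The two new bonds are also compared by a synchronicity of 0.99 at the transition state. The path has a single stage, and along the path C2-C5 and C8-C1 change together. On average the two forming bonds stand at 34% of their change in bond order at the transition state. The blind forecast that the transition state would be central does not hold: the saddle point is early.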